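Student: Which bonds change when this tetrazole gives up dinitrogen, and what does the calculation say about its barrier?

Tutor: Begin with the groups at the reacting atoms, in the drawing itself: `O=[N+]([O-])c1cccc(-[n:7]2[n:3][n:2][c:5](-c3ccccc3)[n:4]2)c1>>O=[N+]([O-])c1cccc([N-:7][N+:4]#[C:5]c2ccccc2)c1.[N:3]#[N:2]`. As drawn, from left to right, this step is a loss of dinitrogen from a 2-substituted tetrazole to a nitrile imine.

The reactant has a five-membered ring of four nitrogens and one carbon. N7 carries an aryl group, a benzene ring with a nitro group meta to the ring nitrogen. C5, the one ring carbon, carries a plain phenyl group. N2, N3 and N4 carry no substituent, and no hydrogen sits on any atom of the five-membered ring. The formal charges in the reactant belong to the nitro group alone.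

Now take the ring apart. N2 is bonded to C5 and N3 to N7, and these are the two bonds that must go: C5-N2 breaks, and N7-N3 breaks. That frees N3 and N2 as a pair, and N3-N2 rises to a triple bond in the small product. The large product is an open chain of N7, N4 and C5. In it, C5-N4 rises to a triple bond. N4 bears a formal positive charge and N7 a formal negative charge, while C5 bears none and ends the chain at its phenyl group.

Every structure stays as optimised in the gas phase; a solvent model changes the energy alone; all barriers rest on electronic energies from B3LYP-D3(BJ)/def2-SVP; every barrier is taken from the reactant at its lowest located minimum. For this step a barrier of 36.4 kcal/mol in the gas phase stands beside one of 38.0 kcal/mol in a conductor-like polarizable continuum model of acetonitrile: the change of medium shifts the barrier by +1.6 kcal/mol. Taking the 274 counted steps of the class together, the shifts centre on a median of +3.0 kcal/mol, with eight of ten inside +1.0 kcal/mol to +3.6 kcal/mol; this step is one of the counted; it lies within that span. As for a further step of this class, add 3.0 kcal/mol to its barrier in the gas phase to estimate the one in the conductor-like model of acetonitrile, plus or minus 2.0 kcal/mol, the span's greatest distance from the median; that margin is on the change of medium alone; with 2.0 kcal/mol of margin on 3.0 kcal/mol, eight cases of ten share the sign of the shift, while its size runs from +1.0 kcal/mol to +3.6 kcal/mol. With this step's own numbers the rule reads 36.4 kcal/mol plus 3.0 kcal/mol, or 39.4 kcal/mol; in the conductor-like model of acetonitrile the calculation finds 38.0 kcal/mol, a distance of 1.4 kcal/mol, inside the margin; without the 3.0 kcal/mol of the rule the gap is 1.6 kcal/mol.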